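What sits on the reacting atoms can be read off the drawing: `C[N+:1](C)(C)[N-:2][C:9](=[O:5])[C:6]1(C=O)CC1>>C[N:1](C)C.O=C[C:6]1([N:2]=[C:9]=[O:5])CC1`.

As drawn, from left to right, this step is a Curtius-type rearrangement of an N-acyl aminimide, the carbon group passing from the acyl carbon to nitrogen as the tertiary amine leaves.

What is the reactant? N1 carries three methyl groups and a formal positive charge. Its neighbour N2 carries a formal negative charge and links N1 to the acyl carbon C9, which has a double bond to O5.

What stands on the far side of C9? C9 is attached to C6, a member of a ring of three carbons. C6 also bears a formyl group.

Which bonds change? N2-N1 breaks, and N1 departs with its three methyl groups as trimethylamine, `CN(C)C`. C6-C9 breaks. C6-N2 forms.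

What is new in the other product, `[O:5]=[C:9]=[N:2][C:6]1(C=O)CC1`? It is an isocyanate: C6 now bears N2, and C9-N2 rises to a double bond. N2 carries no formal charge here, and neither does N1 in the amine.

B3LYP-D3(BJ)/def2-SVP, gas phase, for energies, geometries and harmonic frequencies alike; in this class one molecule passes through the saddle point, and both barriers count from the reactant at its lowest located minimum.

Zero-point energy is what a molecule's vibrations keep at absolute zero; a barrier takes in its change from starting point to saddle point.

A barrier of 33.5 kcal/mol with zero-point energy stands beside this step's electronic barrier of 37.8 kcal/mol: the correction is -4.3 kcal/mol.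

Counted over 33 of the class's steps, the correction has a median of -4.0 kcal/mol; the middle four fifths reach from -4.2 kcal/mol to -3.9 kcal/mol; the step told here lies under that range.

To estimate a further step of this class, take 4.0 kcal/mol off its electronic barrier and expect to be within 0.2 kcal/mol, as for at least four in five counted steps.

Checked on this step itself: 33.8 kcal/mol from the rule, 33.5 kcal/mol from the calculation, a distance of 0.3 kcal/mol, outside the margin.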